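Two alkynes meet in `C[C:4]#[C:7]O.C#[C:5][C:2](C)=O>>C#[C:5]/[C:7](O)=[C:4](/C)[C:2](C)=O`. In the first molecule the triple bond C4-C7 carries a methyl group on C4 and a hydroxyl group on C7. In the second, the inner alkyne carbon C5 stands directly on the carbonyl carbon C2, which also bears a methyl group. The product shows where each fragment has gone: the acetyl unit, C2 with its methyl group and its oxygen, now stands on C4, and the ethynyl unit, C5 with its terminal triple bond, now stands on C7. Read as bond changes, C2-C5 breaks, C2-C4 and C5-C7 are new bonds, and C4-C7 drops to a double bond. The hydroxyl group stays on C7, the methyl group stays on C4, and no bond to hydrogen changes in the drawing.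

At the saddle point of this step the reacting atoms C2, C4, C7 and C5 form a ring of four atoms. This structure and the minima on both sides were optimised at B3LYP-D3(BJ)/def2-SVP. How high does the saddle point stand? How far does that number differ from level to level on those optimised structures? What part does the dispersion term play in it?

Barriers are counted from the separated molecules; unless something else is named they are given in electronic energy, in the gas phase, at B3LYP-D3(BJ)/def2-SVP. With that convention the step has a 43.1 kcal/mol barrier in electronic energy above the separated molecules at B3LYP-D3(BJ)/def2-SVP in the gas phase. Three further levels enter as single points on the optimised structures. The first of them yields a 49.8 kcal/mol barrier in electronic energy above the separated molecules at B3LYP/def2-SVP//B3LYP-D3(BJ)/def2-SVP in the gas phase. The next single point yields a 50.3 kcal/mol barrier in electronic energy above the separated molecules at M06-2X/def2-TZVP//B3LYP-D3(BJ)/def2-SVP in the gas phase. The third yields a 48.2 kcal/mol barrier in electronic energy above the separated molecules at ωB97M-V/def2-TZVP//B3LYP-D3(BJ)/def2-SVP in the gas phase.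

Now the shifts, taken in the same order of levels, beginning with the dispersion term. At B3LYP-D3(BJ)/def2-SVP, in electronic energy, the D3(BJ) dispersion term lowers the barrier, counted from the separated molecules, by 6.6 kcal/mol. How far do the two remaining levels stand from the level of the geometry? For the saddle point of this step, set against B3LYP-D3(BJ)/def2-SVP, M06-2X/def2-TZVP//B3LYP-D3(BJ)/def2-SVP raises the barrier, counted from the separated molecules, by 7.1 kcal/mol, both in electronic energy in the gas phase. In the same way, set against B3LYP-D3(BJ)/def2-SVP, ωB97M-V/def2-TZVP//B3LYP-D3(BJ)/def2-SVP raises the barrier, counted from the separated molecules, by 5.1 kcal/mol, both in electronic energy in the gas phase.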